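What does replacing the 3-furyl group by the 3,5-difluorophenyl group in the aldehyde do to the barrier of its cycloaddition with methoxyfuran, and what do the two transition states look like?

In `CO[c:5]1o[cH:1][cH:3][cH:4]1` the methoxy group sits on C5, a ring carbon bonded to the ring oxygen and to C4. C1, the other carbon on the ring oxygen, carries a hydrogen and is bonded to C3. In the aldehyde `Fc1cc(F)cc(C[CH:8]=[O:9])c1`, C8 carries O9, a hydrogen and a methylene group, and that methylene carries the 3,5-difluorophenyl ring. The partner of the other member is `c1cc(C[CH:8]=[O:9])co1`, with a 3-furyl ring in the same place. The aryl ring stands on no reacting atom: the methylene lies between it and C8. The two members differ in that one group alone.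

The step as drawn for the 3,5-difluorophenyl member is `CO[c:5]1o[cH:1][cH:3][cH:4]1.Fc1cc(F)cc(C[CH:8]=[O:9])c1>>CO[C@:5]12O[C@H:1]([CH:3]=[CH:4]1)[O:9][C@@H:8]2Cc1cc(F)cc(F)c1`. C5-C8 forms and C1-O9 forms. C8-O9 drops to a single bond, and C4-C3 rises to a double bond.

The forecaster reasoned that anything making C8 more electrophilic or easing the negative charge on O9 should reduce the barrier. It expected the aryl influence to pass the methylene mainly by induction and through-space electrostatics. The forecaster judged the 3,5-difluorophenyl group to be distinctly electron-withdrawing, and it thought the 3-furyl group would offer less of this assistance. The forecaster expected the 3,5-difluorophenyl member to have the lower barrier, and it guessed a size for the gap with the methylene attenuating the effect.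

The level is ωB97M-V/def2-TZVP//B3LYP-D3(BJ)/def2-SVP in the gas phase, the energies are given in electronic energy and a barrier is counted from the separated molecules, unless something else is named. On the direction of the effect, the blind forecast that the 3,5-difluorophenyl member would have the lower barrier holds: the barrier in electronic energy above the separated molecules at ωB97M-V/def2-TZVP//B3LYP-D3(BJ)/def2-SVP in the gas phase for the 3-furyl member, 24.5 kcal/mol, is higher than that for the 3,5-difluorophenyl member, 23.0 kcal/mol. The blind forecast of 1.2 kcal/mol for the gap by which the 3,5-difluorophenyl member would lie below the other, both barriers taken in electronic energy above the separated molecules at ωB97M-V/def2-TZVP//B3LYP-D3(BJ)/def2-SVP in the gas phase, came out 0.3 kcal/mol too small, which counts as a hit. In the calculation, the barrier in electronic energy above the separated molecules at ωB97M-V/def2-TZVP//B3LYP-D3(BJ)/def2-SVP in the gas phase of the 3,5-difluorophenyl member lies 1.5 kcal/mol below that of the 3-furyl member.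

Next come the two transition states, each with the reacting atoms in a ring of six atoms and each endo. The varied group hangs on the methylene at C8. C8 is the aldehyde carbon in C5-C8, and O9 is the aldehyde oxygen in C1-O9. By bond order is meant the Wiberg bond order in the IAO basis, by charge the IAO charge, at B3LYP-D3(BJ)/def2-SVP. For C5-C8 and C1-O9 with their end atoms, the two members are about the same in the mean share of their change in bond order that the two forming bonds have made, the charge on C5, the charge on C1, the charge on C8, the charge on O9 and the synchronicity, all at the transition state. As for the position along the path, the transition state is central in both members.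

The step ends in `CO[C@]12C=C[C@H](O[C@@H]1Cc1cc(F)cc(F)c1)O2` for the 3,5-difluorophenyl member and in `CO[C@]12C=C[C@H](O[C@@H]1Cc1ccoc1)O2` for the 3-furyl member. At this end of the path, the reaction energy in electronic energy between the separate, relaxed molecules of the two sides at ωB97M-V/def2-TZVP//B3LYP-D3(BJ)/def2-SVP in the gas phase for the 3-furyl member, -1.7 kcal/mol, is higher than that for the 3,5-difluorophenyl member, -3.0 kcal/mol. Finally, the barrier in electronic energy above the separated molecules at B3LYP-D3(BJ)/def2-SVP in the gas phase for the 3-furyl member, 21.7 kcal/mol, is higher than that for the 3,5-difluorophenyl member, 20.5 kcal/mol.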